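`CC(C)C[N+:6]#[C-:8].C[c:2]1[n:7][n:1][c:9](C)[n:4][n:5]1`

Methyl groups sit on both ring carbons of `C[c:2]1[n:7][n:1][c:9](C)[n:4][n:5]1`, C2 and C9, and an isobutyl group sits on N6, next to the terminal carbon C8 of `[C-]#[N+]CC(C)C`. What happens when the two molecules meet? The step as drawn is `CC(C)C[N+:6]#[C-:8].C[c:2]1[n:7][n:1][c:9](C)[n:4][n:5]1>>CC(C)C/[N:6]=[C:8]1\[C@@:2]2(C)[N:7]=[N:1][C@:9]1(C)[N:4]=[N:5]2`. The step drawn here, read from left to right, is a [4+1] cycloaddition of an isocyanide to a 1,2,4,5-tetrazine.

Which bonds does the drawing change? C8-C2 forms and C8-C9 forms, so C8 comes to bridge the two ring carbons. N1-N7 and N5-N4 rise to double bonds, and N6-C8 drops from a triple to a double bond.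

What should such a step cost? The forecaster judged the tetrazine to be the electron-poor partner, with C2 and C9 as the natural targets. From the structures one would expect C8 to act as a carbene-like centre, attacking one ring carbon with its lone pair and accepting from the other. The forecaster reasoned that the two methyl groups would make this ring somewhat less reactive and push the barrier up a little. It reasoned that both ring carbons would have to pyramidalize while C8 formed two partial bonds at once.

What should the step release? The forecaster reasoned that two new carbon-carbon bonds and the relief of the divalent carbon should pay for the step. Against that it expected a cost from the lost stabilisation of the tetrazine ring and from the bicyclic product with its two azo groups. On balance the step should release energy.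

How high is the climb, then? From here on, energies are given in electronic energy at ωB97M-V/def2-TZVP//B3LYP-D3(BJ)/def2-SVP in the gas phase, unless something else is named, and a barrier is counted from the separated molecules. The calculation finds a barrier of 17.5 kcal/mol in electronic energy above the separated molecules at ωB97M-V/def2-TZVP//B3LYP-D3(BJ)/def2-SVP in the gas phase. The blind forecast of 20.0 kcal/mol for the barrier in electronic energy above the separated molecules at ωB97M-V/def2-TZVP//B3LYP-D3(BJ)/def2-SVP in the gas phase lies 2.5 kcal/mol over the calculated value.

Is that the only way to count it? The two partners also form a complex, and this offers a second starting point. Here the climb comes to a barrier of 22.5 kcal/mol in electronic energy above the complex of the two partners at ωB97M-V/def2-TZVP//B3LYP-D3(BJ)/def2-SVP in the gas phase. The gap between the two zeros can also be read on the geometries' own level. Counted from the complex of the two partners the barrier in electronic energy at B3LYP-D3(BJ)/def2-SVP in the gas phase is 7.3 kcal/mol higher than counted from the separated molecules. The depth of the complex is no sharp number here: in a double-zeta basis close partners borrow each other's basis functions, and that lowers both the complex and the transition state by a few kcal/mol against the separated molecules.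

What do other levels make of the same structures? On the geometries optimised at B3LYP-D3(BJ)/def2-SVP, the saddle point's and those of the minima on both sides, the barrier in electronic energy above the separated molecules in the gas phase comes to 13.6 kcal/mol at B3LYP-D3(BJ)/def2-SVP, 8.1 kcal/mol at PBE0-D3(BJ)/def2-SVP, 16.6 kcal/mol at ωB97X-D/6-311+G(d,p), 18.3 kcal/mol at ωB97X-D/def2-TZVP and 17.5 kcal/mol at ωB97M-V/def2-TZVP. Set against the level of the geometries, in electronic energy in the gas phase, the change from B3LYP-D3(BJ)/def2-SVP to PBE0-D3(BJ)/def2-SVP//B3LYP-D3(BJ)/def2-SVP lowers the barrier, counted from the separated molecules, by 5.5 kcal/mol. In electronic energy in the gas phase, the change from B3LYP-D3(BJ)/def2-SVP to ωB97X-D/6-311+G(d,p)//B3LYP-D3(BJ)/def2-SVP raises the barrier, counted from the separated molecules, by 3.0 kcal/mol. The triple-zeta entry comes next: in electronic energy in the gas phase, the change from B3LYP-D3(BJ)/def2-SVP to ωB97X-D/def2-TZVP//B3LYP-D3(BJ)/def2-SVP raises the barrier, counted from the separated molecules, by 4.7 kcal/mol.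

What does a surrounding continuum do? For the first model of each pair, going from the gas phase to a conductor-like polarizable continuum model of acetonitrile at B3LYP-D3(BJ)/def2-SVP, in electronic energy, moves the barrier, counted from the separated molecules, by 0.1 kcal/mol, which counts as about the same, and going from the gas phase to a conductor-like polarizable continuum model of toluene at B3LYP-D3(BJ)/def2-SVP, in electronic energy, moves the barrier, counted from the separated molecules, by 0.1 kcal/mol, which counts as about the same. The other model appears in the next two entries: going from the gas phase to the SMD (solvation model based on density) continuum model of acetonitrile at B3LYP-D3(BJ)/def2-SVP, in electronic energy, raises the barrier, counted from the separated molecules, by 1.8 kcal/mol, and going from the gas phase to the SMD (solvation model based on density) continuum model of toluene at B3LYP-D3(BJ)/def2-SVP, in electronic energy, raises the barrier, counted from the separated molecules, by 2.7 kcal/mol.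

Where does the step lead? The path closes with a reaction energy of -1.4 kcal/mol in electronic energy between the minima at the two ends of the path at ωB97M-V/def2-TZVP//B3LYP-D3(BJ)/def2-SVP in the gas phase. The same path shows a reaction energy of 1.7 kcal/mol in electronic energy between the minima at the two ends of the path at B3LYP-D3(BJ)/def2-SVP in the gas phase. The step delivers a reaction energy of -7.0 kcal/mol in electronic energy between the separate, relaxed molecules of the two sides at ωB97M-V/def2-TZVP//B3LYP-D3(BJ)/def2-SVP in the gas phase. The blind forecast of -22.0 kcal/mol for the reaction energy in electronic energy between the separate, relaxed molecules of the two sides at ωB97M-V/def2-TZVP//B3LYP-D3(BJ)/def2-SVP in the gas phase lies 15.0 kcal/mol under the calculated value.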